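Look first at what sits on the reacting atoms. In the diene `[CH2:9]=[C:4](C)/[CH:2]=[CH:3]/Cl`, C4 carries a methyl group, C3 carries a chlorine, and C9 is a bare methylene end. In the partner `N#C/[CH:5]=[CH:6]/Cl`, C5 bears the cyano group and C6 a chlorine. What has to happen? C9-C6 forms and C3-C5 forms, C4-C2 rises to a double bond while C9-C4, C2-C3 and C5-C6 drop to single bonds, and the product is the cyclohexene `CC1=C[C@@H](Cl)[C@@H](C#N)[C@H](Cl)C1`. At the endo transition state the reacting atoms form a ring of six.

How high should the climb be? The forecaster reasoned that the cyano group would make its alkene a better acceptor and that the methyl group would help the diene weakly. It thought that the two chlorines would temper both partners. With a substituent on every reacting carbon except C9 and C2, the forecaster expected a barrier somewhat above that of a plain parent cycloaddition. For the reaction energy, the forecaster reasoned that trading two pi bonds for two sigma bonds should pay well, but that neighbouring substituents in the ring and the lost conjugation of both partners would reduce the gain.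

Now you need a convention: unless something else is named, an energy here is an electronic energy at ωB97M-V/def2-TZVP on geometries from B3LYP-D3(BJ)/def2-SVP in the gas phase, and a barrier is counted from the separated molecules. For this saddle point the calculation gives a barrier in electronic energy above the separated molecules at ωB97M-V/def2-TZVP//B3LYP-D3(BJ)/def2-SVP in the gas phase that comes to 20.3 kcal/mol. On the height of the climb: the blind forecast of 22.5 kcal/mol for the barrier in electronic energy above the separated molecules at ωB97M-V/def2-TZVP//B3LYP-D3(BJ)/def2-SVP in the gas phase came out 2.2 kcal/mol too high. The ring closure itself comes with a reaction energy of -48.1 kcal/mol in electronic energy between the separate, relaxed molecules of the two sides at ωB97M-V/def2-TZVP//B3LYP-D3(BJ)/def2-SVP in the gas phase. The blind forecast of -31.0 kcal/mol for the reaction energy in electronic energy between the separate, relaxed molecules of the two sides at ωB97M-V/def2-TZVP//B3LYP-D3(BJ)/def2-SVP in the gas phase came out 17.1 kcal/mol too high.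

Is that the only number you may call the barrier? Walk through the kinds of energy. As the opening correction, going from electronic energy to electronic energy with zero-point energy at B3LYP-D3(BJ)/def2-SVP in the gas phase raises the barrier, counted from the separated molecules, by 1.2 kcal/mol. The enthalpy of activation is the difference in heat content between the transition state and its starting point, thermal terms included. Here going from electronic energy to enthalpy at B3LYP-D3(BJ)/def2-SVP in the gas phase moves the barrier, counted from the separated molecules, by 0.7 kcal/mol, which counts as about the same. In free energy you find a barrier in free energy (harmonic, 1 atm) above the separated molecules at ωB97M-V/def2-TZVP//B3LYP-D3(BJ)/def2-SVP in the gas phase that comes to 34.0 kcal/mol. Treat the low modes differently and you have a barrier in free energy (low modes after Grimme, 1 atm) above the separated molecules at ωB97M-V/def2-TZVP//B3LYP-D3(BJ)/def2-SVP in the gas phase that comes to 35.0 kcal/mol. Change the standard state as well and the same saddle point shows a barrier in free energy (low modes after Grimme, 1 M) above the separated molecules at ωB97M-V/def2-TZVP//B3LYP-D3(BJ)/def2-SVP in the gas phase that comes to 33.2 kcal/mol.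

From where else can you count? From the complex that the two partners form, and the result is a barrier in electronic energy above the complex of the two partners at ωB97M-V/def2-TZVP//B3LYP-D3(BJ)/def2-SVP in the gas phase that comes to 22.5 kcal/mol.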